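`CO[C:5]1=[CH:8][CH:9]=[CH:7][C@@H:3]1[SiH3:6]>>CO[C:5]1([SiH3:6])[CH:8]=[CH:9][CH:7]=[CH:3]1`

`COc1ccccc1[C:5]1=[CH:8][CH:9]=[CH:7][C@@H:3]1[SiH3:6]>>COc1ccccc1[C:5]1([SiH3:6])[CH:8]=[CH:9][CH:7]=[CH:3]1`

Each of the two reactions drawn here, read from left to right, is a [1,5]-sigmatropic shift of a silyl group around a cyclopentadiene ring.

The methoxy member and the 2-methoxyphenyl member keep the same core: a five-membered carbon ring with two double bonds and a silyl group on its one saturated carbon. In each starting molecule that saturated carbon is C3, which holds Si6 and one hydrogen. The ring runs C3, C5, C8, C9, C7 and back to C3, with its double bonds drawn between C5 and C8 and between C9 and C7. In both members Si6-C5 forms and Si6-C3 breaks, and the silyl group passes to the neighbouring ring carbon. In the same step C5-C8 drops to a single bond, C9-C7 drops to a single bond, C3-C7 rises to a double bond and C8-C9 rises to a double bond. The one group that is changed sits on C5, the atom that gains the bond to Si6. In the methoxy member, C5 carries a methoxy group through its oxygen. In the 2-methoxyphenyl member, C5 carries a benzene ring, with a methoxy group on the ring carbon next to the point of attachment. Each product is again a cyclopentadiene, with C5 as its saturated carbon, holding the silyl group and the changed group on one atom.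

The geometries come from B3LYP-D3(BJ)/def2-SVP for both kinds of energy, the harmonic frequencies from the same level; at 1.0 kcal/mol or less a gap counts as too close to call; all barriers here come from one level, B3LYP-D3(BJ)/def2-SVP, in the gas phase; either member's barrier starts from the reactant at its lowest located minimum; the free energies are for 298.15 K, each molecule taken as an ideal gas at 1 atm.

In electronic energy, the methoxy member has a barrier of 20.9 kcal/mol and the 2-methoxyphenyl member one of 13.8 kcal/mol: the 2-methoxyphenyl member has the lower barrier, by 7.1 kcal/mol.

The methoxy member comes to a barrier of 21.2 kcal/mol in free energy, the 2-methoxyphenyl member to one of 15.2 kcal/mol; between the two lies a gap of 6.0 kcal/mol, the 2-methoxyphenyl member being the lower.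

The methoxy member's barrier moves by +0.3 kcal/mol from electronic energy to free energy, the 2-methoxyphenyl member's by +1.4 kcal/mol; with its sign, as the 2-methoxyphenyl member's barrier less the methoxy member's, the gap reads -7.1 kcal/mol and then -6.0 kcal/mol: a move of 1.1 kcal/mol.

Taking the counted pairs of the class together, 132 pairs of 107 reactions, a single barrier moves by a median of 0.5 kcal/mol, the gap of a pair by a median of 0.3 kcal/mol, signs left aside; eight of ten gaps stay within 0.6 kcal/mol; the order that is called in electronic energy, in 98 pairs, stands in free energy in 93, is turned round in none and is too close to call in 5; this pair is one of those counted.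

When a further pair of the class is taken up, the gap in free energy is estimated as the gap in electronic energy, plus or minus 0.6 kcal/mol in eight cases of ten; the barriers themselves move somewhat further: 0.5 kcal/mol in the median against 0.3 kcal/mol, less than twice as far; none of these numbers says how accurate the harmonic treatment is.

For this pair the gap's move is 1.1 kcal/mol: beyond the 0.6 kcal/mol that covers eight cases of ten; and the order stands: the lower barrier is the 2-methoxyphenyl member's in electronic energy and in free energy.

How often such an estimate holds was counted on some computed cases of the class; for further cases it may hold less often.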